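The forecaster could see two drawings and a list of the bonds that change, and nothing else: no geometry, no energy, no bond order. The starting material is `C=[C:9](C)[C:2](=[O:7])[N:4]=[C:3](N)N`, and what it turns into is `C=[C:9](C)[C:3](N)(N)[N:4]=[C:2]=[O:7]`. Reading the two side by side is simple bookkeeping. C9 is the alkene carbon that carries the methyl group, and in the starting material it is attached to the carbonyl carbon C2. C2 is joined to N4, and N4 is joined to C3, the carbon that bears the two amino groups. In the product C9 sits on C3. The C3-C9 bond forms and the C2-C9 bond breaks. C2 is left with only N4 and O7 as neighbours, drawn as an isocyanate, and C3 ends up as a saturated carbon with three nitrogen atoms and the isopropenyl group around it. C2, N4, C3 and C9 make up a four-membered ring at the transition state, while the C2-O7 bond lies outside that ring. No second molecule takes part.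

From this the forecaster reasoned that the isopropenyl group has to hop across N4 while clinging to both carbons at once. It reasoned that a carbon group would bridge two termini only with poor overlap, and that the alkene part of the migrating group should give only some help. In the forecaster's view the two amino groups would leave C3 an unwilling partner for an incoming carbon that looks somewhat like an anion. The forecaster thought the step should be costly for these reasons, and it expected the price to stay within what such a four-centre shift would usually ask. The forecaster also argued that the product would give up the conjugation of the starting material, so it expected a transition state shifted toward the product side. To the forecaster that meant the old bond to C2 would be stretched beyond the new bond to C3, with C9 roughly midway but leaning toward C3.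

Now to the optimised structures, starting with the distances. In the starting material the calculation has C2-C9 measuring 1.50 Å at the reactant end of the path, an ordinary single bond between two unsaturated carbons. At the saddle point the same contact appears as C2-C9 measuring 2.03 Å at the transition state. On that distance, the forecast of 2.15 Å for C2-C9 was 0.12 Å too long, which counts as a hit. The new bond ends as C3-C9 measuring 1.55 Å at the product end of the path, and on the way there the saddle point shows C3-C9 measuring 2.08 Å at the transition state. The forecast of 2.00 Å for C3-C9 was 0.08 Å too short, which counts as a hit. Setting the two contacts of C9 side by side, C2-C9 at the transition state, 2.03 Å, is shorter than C3-C9, 2.08 Å.

Distances tell only part of how much bonding is left, and for the rest a word on definitions is needed: the bond orders are of Wiberg's kind, in the IAO basis and the charges are IAO charges, at B3LYP-D3(BJ)/def2-SVP. The migrating carbon is tied to its two partners by a C3-C9 bond order of 0.39 at the transition state and a C2-C9 bond order of 0.34. Counted as progress, C3-C9 stands at 40% of its change in bond order, whereas C2-C9 stands at 66% of its change in bond order. The backbone across which C9 travels shows a C2-N4 bond order of 1.58 and a C3-N4 bond order of 1.02, and the carbonyl outside the ring has a C2-O7 bond order of 1.83. As for the course of events, along the path the bonds change in one stage. The charge on the travelling carbon goes from a charge of -0.01 e on C9 at the reactant end of the path to a charge of -0.17 e on C9 at the transition state. Pooling the two bonds to C9, on average the two forming and breaking bonds stand at 53% of their change in bond order. Regarding where the saddle point lies between the two ends, the blind forecast that the transition state would be late does not hold: this is a central transition state.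

That leaves the price of the hop. A convention comes before any energy: unless something else is named, an energy here is an electronic energy at ωB97M-V/def2-TZVP on geometries from B3LYP-D3(BJ)/def2-SVP in the gas phase, and a barrier is counted from the minimum at the reactant end of the path. The product end of the path is reached with a 19.1 kcal/mol reaction energy in electronic energy between the minima at the two ends of the path at ωB97M-V/def2-TZVP//B3LYP-D3(BJ)/def2-SVP in the gas phase. For the climb itself three functionals were tried on the same structures, and keeping the structures of the saddle point and of the minima on both sides as B3LYP-D3(BJ)/def2-SVP gave them, the barrier in electronic energy above the minimum at the reactant end of the path in the gas phase is 74.6 kcal/mol at B3LYP-D3(BJ)/def2-SVP, 75.1 kcal/mol at M06-2X/def2-TZVP and 74.5 kcal/mol at ωB97M-V/def2-TZVP. Against that last value, the blind forecast of 49.0 kcal/mol for the barrier in electronic energy above the minimum at the reactant end of the path at ωB97M-V/def2-TZVP//B3LYP-D3(BJ)/def2-SVP in the gas phase was 25.5 kcal/mol too low.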